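The 3-cyanophenyl member is drawn as `N#Cc1ccc[c:3]([S@+:1]([CH2-:2])[CH2:5][CH3:4])c1>>N#Cc1ccc[c:3]([S:1][CH3:2])c1.[CH2:5]=[CH2:4]` and the 2-methoxyphenyl member as `COc1ccccc1[S@@+:1]([CH2-:2])[CH2:5][CH3:4]>>COc1ccccc1[S:1][CH3:2].[CH2:5]=[CH2:4]`.

As drawn, from left to right, either reaction is an alpha',beta elimination of a free sulfonium ylide over five centres, the ylide carbon taking the beta hydrogen, giving an alkene and a sulfide.

What stays the same in both reactions is the sulfur centre and the atoms around it. In each reactant S1 carries a formal positive charge and three carbon groups: the methylene carbon C2, which bears the formal negative charge; an ethyl group, joined through C5, whose terminal carbon C4 holds H4; and an aromatic ring, joined through C3. As drawn, H4 passes from one carbon to another: the H4-C2 bond forms and the H4-C4 bond breaks. The C5-S1 bond breaks in the same step, and C4-C5 rises to a double bond. S1 keeps C2 and C3, and C2 ends as a methyl group. The products are a sulfide bearing that methyl group and the ring, and ethene, made of C4 and C5. The one change lies in the ring on S1, an atom that has a bond broken. In the 3-cyanophenyl member a cyano group stands on the ring, with one ring carbon between its point of attachment and C3. In the 2-methoxyphenyl member a methoxy group stands on the ring carbon directly next to C3. Neither group stands on a reacting atom.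

Either member's barrier starts from the reactant at its lowest located minimum; a gap is called only where it is larger than 1.0 kcal/mol; both levels use one set of geometries, optimised at B3LYP-D3(BJ)/def2-SVP; the kind of energy and the medium stay the same throughout: electronic energy, in the gas phase. The barriers at B3LYP/def2-SVP are 13.4 kcal/mol for the 3-cyanophenyl member and 12.3 kcal/mol for the 2-methoxyphenyl member: the 2-methoxyphenyl member has the lower barrier, by 1.1 kcal/mol. At B3LYP-D3(BJ)/def2-SVP the calculation gives 12.6 kcal/mol for the 3-cyanophenyl member and 12.5 kcal/mol for the 2-methoxyphenyl member: 0.1 kcal/mol apart, and so too close to call. The change from B3LYP/def2-SVP to B3LYP-D3(BJ)/def2-SVP moves the 3-cyanophenyl member's barrier by -0.8 kcal/mol and the 2-methoxyphenyl member's by +0.2 kcal/mol; taken as the 2-methoxyphenyl member's barrier less the 3-cyanophenyl member's, the gap is -1.1 kcal/mol at B3LYP/def2-SVP and -0.1 kcal/mol at B3LYP-D3(BJ)/def2-SVP, a move of 1.0 kcal/mol. Across 51 counted pairs of 49 reactions in this class, a barrier's move has a median size of 0.2 kcal/mol, a gap's move one of 0.4 kcal/mol, and eight of ten gaps move by no more than 0.8 kcal/mol; taken over the 26 pairs whose gap is called at B3LYP/def2-SVP: the same order at B3LYP-D3(BJ)/def2-SVP in 14, the other order in none, too close to call in 12; this pair is among those counted. Should a further pair of this class come up, take the gap at B3LYP/def2-SVP as the estimate of the gap at B3LYP-D3(BJ)/def2-SVP, usually to within 0.8 kcal/mol; a single barrier moves no further here than a gap: 0.2 kcal/mol in the median against 0.4 kcal/mol; these numbers are on the change of level alone, not on how true either level is. Worked on this pair: a move of 1.0 kcal/mol, beyond the allowance of 0.8 kcal/mol; and the order that is called at B3LYP/def2-SVP cannot be called at B3LYP-D3(BJ)/def2-SVP.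

How often such an estimate holds was counted on some computed cases of the class; for further cases it may hold less often.

B3LYP-D3(BJ)/def2-SVP puts the barriers too low: on the same geometries ωB97M-V/def2-TZVP gives 20.8 kcal/mol for the 3-cyanophenyl member and 21.5 kcal/mol for the 2-methoxyphenyl member.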